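Faced with `c1ccc(C(C[C@@H:2]([O:5][C:4](C)=[O:1])[CH2:3]c2ccccc2)=O)cc1>>C[C:4]([OH:1])=[O:5].c1(/[CH:3]=[CH:2]\CC(=O)c2ccccc2)ccccc1`, the forecaster pictured O1 reaching over to take H3 from C3 as O5-C2 broke. In kind, the step is a loss of acetic acid from an acetate. In the reactant, C2 carries O5 and a benzoylmethyl chain, and C3 carries a phenyl ring and H3. In the products, O1 bears the former H3 in acetic acid, C4-O1 has dropped to a single bond, C4-O5 has risen to a double bond, and C2 and C3 are joined by a double bond.

What should the transition state look like? The forecaster expected the bond from C2 to O5 to stretch well ahead of the proton transfer. C2 should develop cationic character, and the acetate unit should carry partial negative charge.

How high should the barrier be? The forecaster reasoned from simple primary acetates. It reasoned that a secondary C2 would stabilise the developing positive charge and would lower the barrier. The forecaster thought that the benzylic H3 would be more acidic, and that the emerging double bond would conjugate with the phenyl ring on C3. Both should lower the barrier further. Two factors should work in the opposite direction. The ketone in the benzoylmethyl chain should withdraw electrons mildly and destabilise the cationic character slightly. The cis alkene should cost a little too, with the phenyl group and the chain on the same side of the forming double bond. The forecaster concluded that the barrier would come in under that of the primary acetates.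

How long should the changing bonds be at the transition state? The forecaster expected O5-C2 to be strongly stretched on a secondary centre. It reasoned that the acidic H3 would stand roughly central in its transfer and slightly closer to O1 than to C3.

The source of both energies and geometries is OrbMol v2, a neural network potential. The potential was fitted to ωB97M-V in def2-TZVPD. A small network taught on like steps at the potential's target DFT level adjusted the electronic energies and left the geometries unchanged. Barriers count from the starting minimum, as gas-phase electronic energy.

What separates reactant and products? The computed energies give an energy change of 10.2 kcal/mol from one end of the path to the other, the products staying together as one complex.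

And how high is the barrier? The computation shows a barrier of 49.3 kcal/mol. The blind forecast of 45.0 kcal/mol for the barrier lay 4.3 kcal/mol too low. The barrier belongs to one initial conformer.

Bond orders are Wiberg's, taken from GFN2-xTB. What stands at the transition state, bond by bond? Two bonds break and one forms. The computed structure has O5-C2 with a bond order of 0.31 in the transition structure, C3-H3 with a bond order of 0.43 and O1-H3 with a bond order of 0.37. Beside these stand C4-O1 with a bond order of 1.42, C4-O5 with a bond order of 1.48 and C2-C3 with a bond order of 1.35.

Now the length of O5-C2. The optimised structures have O5-C2 measuring 1.44 Å at the start of the path and O5-C2 at 1.99 Å in the transition structure. The guess of 2.15 Å for O5-C2 turned out 0.16 Å too long.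

What of H3? On the carbon side the geometries give C3-H3 of length 1.09 Å at the path's start and C3-H3 at 1.33 Å in the transition structure. On the oxygen side the calculation sets O1-H3 at 0.97 Å at the end of the path beside O1-H3 measuring 1.30 Å in the transition state. The guess of 1.25 Å for O1-H3 turned out 0.05 Å too short. Zero-point energy is not part of the electronic energies, while a hydrogen moves in this step.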